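Look at the structures as drawn before you think about any energy. The diene is `[CH2:6]=[CH:7][CH:1]=[CH2:4]`: four carbons in a row, C4, C1, C7 and C6, with nothing but hydrogen on them. Its partner is `O=C1[CH:5]=[CH:9]C(=O)N1C1CC1`, and the reacting atoms there are C9 and C5, joined by the double bond of its ring. Each of those two carbons has a carbonyl group right next to it, and the two carbonyl groups are linked through the ring nitrogen, which carries a cyclopropyl group.

What has to happen? Two new bonds form, C6-C5 and C4-C9. C7-C1 rises to a double bond, while C6-C7, C1-C4 and C5-C9 each drop to a single bond. At the transition state the reacting atoms form a ring of six atoms. So where is the fork? Both paths share this list of bonds and go by two names, endo and exo.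

What would you expect from the structures alone? The forecaster reasoned that the paths would differ only in how the imide ring sits against C1 and C7. The forecaster pictured the two carbonyl groups of the endo arrangement lying beneath the forming double bond, where their carbons could interact with the central lobes of the diene. That overlap should pull down the endo saddle point. The exo arrangement would lose that help and gain nothing in exchange. The forecaster thought that the cyclopropyl group would act equally on both paths. With no substituents on the diene, no repulsion should offset the endo advantage. The forecaster expected that the endo path would have the lower barrier, and it guessed a size for the gap.

Energies are given in electronic energy at ωB97M-V/def2-TZVP//B3LYP-D3(BJ)/def2-SVP in the gas phase, unless something else is named, and a barrier is counted from the separated molecules. Take the ordering of the two paths: the blind forecast that the endo path would have the lower barrier holds: the barrier in electronic energy above the separated molecules at ωB97M-V/def2-TZVP//B3LYP-D3(BJ)/def2-SVP in the gas phase on the exo path, 14.7 kcal/mol, is higher than that on the endo path, 11.5 kcal/mol. The blind forecast of 2.0 kcal/mol for the gap by which the endo path would lie below the other, both barriers taken in electronic energy above the separated molecules at ωB97M-V/def2-TZVP//B3LYP-D3(BJ)/def2-SVP in the gas phase, came out 1.2 kcal/mol too small, which counts as a hit.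

So how do the paths stand? The barrier in electronic energy above the separated molecules at ωB97M-V/def2-TZVP//B3LYP-D3(BJ)/def2-SVP in the gas phase of the exo path lies 3.2 kcal/mol above that of the endo path. The endo path is favoured over the exo path, of the paths computed.

Now walk up to the saddle points themselves. The bond orders are of Wiberg's kind, in the IAO basis, at B3LYP-D3(BJ)/def2-SVP. Where along the path do they stand? The transition state is early in both paths. And do the two new bonds form in turn? At the endo transition state, C4-C9 and C6-C5 are about equally far along, and C6-C5 and C4-C9 are about equally far along at the exo transition state. Now set the two saddle points side by side: how do their shares of bond change compare? The two paths are about the same in the mean share of their change in bond order that the two forming bonds have made, the share of its change in bond order that C6-C5 has made, the share of its change in bond order that C4-C9 has made and the synchronicity, all at the transition state.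

What lies beyond the saddle points? The product `O=C1[C@H]2CC=CC[C@H]2C(=O)N1C1CC1` has a new six-membered ring of C4, C1, C7, C6, C5 and C9, and that ring shares C5-C9 with the original ring. What energy separates the two sides of each path? The reaction energy in electronic energy between the separate, relaxed molecules of the two sides at ωB97M-V/def2-TZVP//B3LYP-D3(BJ)/def2-SVP in the gas phase on the endo path, -51.2 kcal/mol, is lower than that on the exo path, -48.7 kcal/mol.

A final comparison takes the barriers from the method behind the optimised structures: the barrier in electronic energy above the separated molecules at B3LYP-D3(BJ)/def2-SVP in the gas phase on the endo path, 4.9 kcal/mol, is lower than that on the exo path, 8.2 kcal/mol.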